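Let us start with what is on the board. The diene is `Cl[C:3]([CH:6]=[CH2:4])=[CH2:8]`: a chlorine sits on C3, an inner carbon, and the two ends C4 and C8 are plain methylene carbons. The other molecule is `CO/[CH:1]=[CH:5]/C=O`: C1 carries a methoxy group and C5 carries the aldehyde group. Two bonds form, C4-C5 and C8-C1, and the drawn product `CO[C@@H:1]1[CH2:8][C:3](Cl)=[CH:6][CH2:4][C@H:5]1C=O` is a six-membered ring. At the transition state the reacting atoms form a ring of six atoms; the approach is endo, and the aldehyde's carbonyl group is s-cis to the reacting C1-C5 double bond.

Before we look at any number, we recall what a forecaster made of the structures alone. The forecaster reasoned that the aldehyde group would pull on the alkene and help the addition, while the methoxy group would partly undo that help. It reasoned that the chlorine would give the diene a slight push as a donor. A mildly helped cycloaddition should then have a middling barrier. For the reaction energy the forecaster argued that trading two pi bonds for two sigma bonds should release a good deal of energy, and that losing the conjugation between methoxy and aldehyde groups would take some of it back.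

Now we need a convention: the level is ωB97M-V/def2-TZVP//B3LYP-D3(BJ)/def2-SVP in the gas phase and the energies are given in electronic energy, unless something else is named; a barrier is counted from the separated molecules. For this saddle point we get a 24.9 kcal/mol barrier in electronic energy above the separated molecules at ωB97M-V/def2-TZVP//B3LYP-D3(BJ)/def2-SVP in the gas phase. On the height of the climb, the blind forecast of 21.0 kcal/mol for the barrier in electronic energy above the separated molecules at ωB97M-V/def2-TZVP//B3LYP-D3(BJ)/def2-SVP in the gas phase came out 3.9 kcal/mol too low. The blind forecast of -32.0 kcal/mol for the reaction energy in electronic energy between the separate, relaxed molecules of the two sides at ωB97M-V/def2-TZVP//B3LYP-D3(BJ)/def2-SVP in the gas phase came out 6.9 kcal/mol too high.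

Next we walk through the kinds of energy. Zero-point energy is the vibrational energy that a molecule keeps even in its lowest vibrational state. For our step, going from electronic energy to electronic energy with zero-point energy at B3LYP-D3(BJ)/def2-SVP in the gas phase raises the barrier, counted from the separated molecules, by 1.3 kcal/mol. One rung on, going from electronic energy to enthalpy at B3LYP-D3(BJ)/def2-SVP in the gas phase moves the barrier, counted from the separated molecules, by 0.6 kcal/mol, which counts as about the same. With the free energy the picture changes: going from electronic energy to free energy (harmonic, 1 atm) at B3LYP-D3(BJ)/def2-SVP in the gas phase raises the barrier, counted from the separated molecules, by 14.4 kcal/mol. Treating the low modes differently, going from electronic energy to free energy (low modes after Grimme, 1 atm) at B3LYP-D3(BJ)/def2-SVP in the gas phase raises the barrier, counted from the separated molecules, by 15.1 kcal/mol. Changing the standard state, we write down a 37.4 kcal/mol barrier in free energy (harmonic, 1 M) above the separated molecules at ωB97M-V/def2-TZVP//B3LYP-D3(BJ)/def2-SVP in the gas phase.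

What remains is where we put the zero. The two molecules can form a complex on the way, and from there we find a 24.9 kcal/mol barrier in electronic energy above the complex of the two partners at ωB97M-V/def2-TZVP//B3LYP-D3(BJ)/def2-SVP in the gas phase. At the level of the geometry, counted from the complex of the two partners the barrier in electronic energy at B3LYP-D3(BJ)/def2-SVP in the gas phase is 1.8 kcal/mol higher than counted from the separated molecules. The depth of the complex is no sharp number here: in a double-zeta basis close partners borrow each other's basis functions, and that lowers both the complex and the transition state by a few kcal/mol against the separated molecules.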